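Start with what sits where in `C/[N+:2]([CH2-:3])=[CH:6]/C.CC(C)[C:4]#[C:7]C>>CC(C)[C:4]1=[C:7](C)[CH2:3][N:2](C)[C@@H:6]1C`. C3 is a bare methylene end and holds the formal negative charge. N2 carries a methyl group and the formal positive charge; it is joined to C3 on one side and, by a drawn double bond, to C6 on the other. C6 carries a methyl group and one hydrogen. The triple bond has no hydrogen on it: C4 carries an isopropyl group and C7 a methyl group. So the two ends of the triple bond differ, and so do the two carbon ends around N2.

Reading across the arrow, two bonds form: C6-C4 and C3-C7. The methyl-bearing C6 ends up bonded to the isopropyl-bearing C4, and the bare C3 ends up bonded to the methyl-bearing C7. C6-N2 drops to a single bond. C4-C7 is triple on the left and double on the right. The product as drawn is a neutral five-membered ring with one nitrogen in it. C6 is drawn as a stereocentre, with hydrogen, a methyl group, N2 and C4 on it.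

The step drawn here, read from left to right, is a 1,3-dipolar cycloaddition of an azomethine ylide to an alkyne.

Conventions for these notes: what follows is electronic energy at B3LYP-D3(BJ)/def2-SVP in the gas phase, with each barrier counted from the complex of the two partners, wherever nothing else is named. Also, the bond orders are of Wiberg's kind, in the IAO basis.

The pairs to watch on the path are C6 and C4, and C3 and C7: at 24% of the stretch of the path in which the bonds change, the electronic energy at B3LYP-D3(BJ)/def2-SVP in the gas phase is 7.6 kcal/mol above the complex of the two partners, with C6-C4 at 2.56 Å (bond order 0.16), C3-C7 at 2.56 Å (0.17).

Where does the transition state lie? The transition state comes at 31% of the stretch of the path in which the bonds change. How high does that saddle point stand? The calculation gives a barrier of 7.9 kcal/mol above the complex of the two partners, in electronic energy at B3LYP-D3(BJ)/def2-SVP in the gas phase. Beside it stands a barrier of 9.3 kcal/mol above the complex of the two partners, in electronic energy at ωB97M-V/def2-TZVP//B3LYP-D3(BJ)/def2-SVP in the gas phase.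

How far along are the two forming bonds there? Early or late is judged here by the bond orders: on average the two forming bonds have come 22% of their way at the transition state (early under 40%, late over 60%), which makes it early; the place on the way, in per cent of the stretch, is a second measure. And which of C3-C7 and C6-C4 has come further at that point? At the transition state, C3-C7 and C6-C4 are about equally far along.

Over the stretch as a whole, do C6-C4 and C3-C7 change together or one after the other? Along the path C3-C7 and C6-C4 change together. Where along the stretch does each of them reach the midpoint of its change? C6-C4 has made half of its change by 53% of the stretch of the path in which the bonds change, and C3-C7 has made half of its change by 51% of that stretch. The path has a single stage.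

Once more the pairs C6 and C4, and C3 and C7: at 96% of the stretch of the path in which the bonds change, the electronic energy at B3LYP-D3(BJ)/def2-SVP in the gas phase is 51.8 kcal/mol below the complex of the two partners, with C6-C4 at 1.66 Å (bond order 0.92), C3-C7 at 1.60 Å (0.95).

From the point at 96% of that stretch the energy has 20.9 kcal/mol yet to fall to the minimum at the product end of the path. For the step as drawn, the calculation finds a reaction energy of -72.7 kcal/mol between the minima at the two ends of the path, in electronic energy at B3LYP-D3(BJ)/def2-SVP in the gas phase.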